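`C=[C:3](C)/[CH:7]=[C:4](/N)[N:9](C)N`

The bonds to be made and broken run between N9, C3, C7 and C4, labelled in this reaction: `C=[C:3](C)/[CH:7]=[C:4](/N)[N:9](C)N>>C=[C:3](C)[N:9](C)N.N[C:4]#[CH:7]`. The steps of one class all share one pattern of changing bonds between the same elements; in this step a carbon-nitrogen bond forms, a carbon-carbon bond breaks, a carbon-nitrogen bond breaks and a carbon-carbon double bond becomes a triple bond; the members are steps that start from one molecule, taken from a public data set and computed anew. The class takes in which changing bonds share an atom and leaves out all else in a structure; in size the members go up to 10 non-hydrogen atoms.

The reactant is a single open-chain diene with a hydrazine unit on one end. C3 carries a methyl group, a methylene group joined by a double bond, and C7 joined by a single bond. C7 bears one hydrogen and is double-bonded to C4. C4 carries an amino group and N9. N9 carries C4, a methyl group and an amino group, whose nitrogen is bonded directly to N9. The chain runs from N9 through C4 and C7 to C3, three bonds in all, and the new bond joins the ends of that chain. N9-C3 forms, C3-C7 breaks, N9-C4 breaks, and C4-C7 rises to a triple bond. At the saddle point the reacting atoms N9, C3, C7 and C4 form a ring of four atoms. Two molecules come out of the step. In one, N9 now bears C3 in place of C4, and C3 bears N9 in place of C7. The other is an alkyne, with the amino group on C4 and the hydrogen on C7.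

B3LYP-D3(BJ)/def2-SVP, gas phase, for energies, geometries and harmonic frequencies alike; in this class one molecule passes through the saddle point, and both barriers count from the minimum at the reactant end of the path. At absolute zero the vibrations still hold energy, the zero-point energy; its change up to the saddle point corrects the electronic barrier. With zero-point energy the barrier of this step reads 87.5 kcal/mol, in electronic energy 89.4 kcal/mol: they differ by the correction, -1.9 kcal/mol. Among 50 steps of this class the correction runs from -3.8 kcal/mol to -2.2 kcal/mol in four cases of five, with -2.8 kcal/mol as its median; the step told here lies over that range. The rule to carry over: electronic barrier less 2.8 kcal/mol gives the barrier with zero-point energy, within 1.0 kcal/mol for at least four in five counted steps. Applied here the rule yields 86.6 kcal/mol, the calculation 87.5 kcal/mol; that leaves 0.9 kcal/mol, which is inside the margin; the margin is the greater distance from the median to an end of the range, so a step past the end nearer the median may still fall inside it.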